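In `O=c1o[cH:6][cH:3][cH:8][c:7]1Cl` a chlorine atom sits on C7, which is bonded to the ring carbonyl carbon, and C6 is bonded to the ring oxygen; C3 and C8 carry hydrogen and link C6 to C7. In `CC(=O)[C:9]#[CH:4]` the acetyl group sits on C9, while C4 is the terminal alkyne carbon and bears hydrogen. The two molecules join as `O=c1o[cH:6][cH:3][cH:8][c:7]1Cl.CC(=O)[C:9]#[CH:4]>>CC(=O)[C:9]1=[CH:4][C@@:7]2(Cl)C(=O)O[C@@H:6]1[CH:3]=[CH:8]2`. The step drawn here, read from left to right, is a Diels-Alder reaction of a 2-pyrone with an alkyne. Two bonds form, C7-C4 and C6-C9. As drawn, C8-C3 rises to a double bond, C7-C8 and C3-C6 drop to single bonds, and the triple bond C4-C9 becomes a double bond. C7 ends up bonded to chlorine, C4, C8 and the carbonyl carbon.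

From these structures one would expect a path in one concerted stage, since no framework bond would break. The forecaster reasoned, mistakenly, that the ring oxygen would push electron density into C6, when that π donation in fact enriches C3 and C7. It wrongly expected C7 to be the poorer donor because of the chlorine and the neighbouring carbonyl group; C7 is the more nucleophilic end of the pyrone's diene. On the forecaster's premises, C6-C9 should change before C7-C4. The transition state should lie centrally on the path, with both new bonds partly formed. The forecaster reasoned that the loss of the ring's partial stabilization and the new quaternary centre would cost energy; the electron-poor alkyne should still be a good partner.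

The level is B3LYP-D3(BJ)/def2-SVP in the gas phase and the energies are given in electronic energy, unless something else is named; a barrier is counted from the complex of the two partners. Charges are IAO charges and bond orders are Wiberg bond orders in the IAO basis. How many stages does the path have? The blind forecast that the path would run in one stage holds: the path has a single stage. Where does the transition state lie? The transition state comes at 41% of the stretch of the path in which the bonds change. The blind forecast that the transition state would be central does not hold: the two forming bonds have made 33% of their change in bond order at the transition state, on average: by that measure (under 40% early, over 60% late) it is early; where it lies on the way, in per cent of the stretch, is another measure. How high does the path climb? The calculation gives a 23.9 kcal/mol barrier in electronic energy above the complex of the two partners at ωB97M-V/def2-TZVP//B3LYP-D3(BJ)/def2-SVP in the gas phase. The path itself carries a 21.6 kcal/mol barrier in electronic energy above the complex of the two partners at B3LYP-D3(BJ)/def2-SVP in the gas phase. The blind forecast of 21.0 kcal/mol for the barrier in electronic energy above the complex of the two partners at B3LYP-D3(BJ)/def2-SVP in the gas phase lies 0.6 kcal/mol under the calculated value and counts as a hit.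

The bonds to watch are C7-C4 and C6-C9. 50% into the stretch of the path in which the bonds change, the electronic energy at B3LYP-D3(BJ)/def2-SVP in the gas phase stands at 20.0 kcal/mol above the complex of the two partners; C7-C4 is 2.22 Å long (bond order 0.42), C6-C9 is 2.00 Å long (0.52). Do these two bonds change together or one after the other? The blind forecast that C6-C9 would change before C7-C4 along the path has the numbers leaning in its favour: they put C6-C9 ahead, though not by enough on every measure for a firm call. C6-C9 is half changed at 48% of the stretch of the path in which the bonds change, and C7-C4 is half changed at 56% of that stretch. The same two bonds come up once more. 100% into the stretch of the path in which the bonds change, the electronic energy at B3LYP-D3(BJ)/def2-SVP in the gas phase stands at 20.0 kcal/mol below the complex of the two partners; C7-C4 is 1.67 Å long (bond order 0.91), C6-C9 is 1.55 Å long (0.95). At 100% of that stretch the path is not yet at its end: the energy there lies 13.3 kcal/mol above the minimum at the product end of the path. For the whole step the calculation has a reaction energy of -33.3 kcal/mol in electronic energy between the minima at the two ends of the path at B3LYP-D3(BJ)/def2-SVP in the gas phase.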